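On seeing `O=COC1CC1` set to split into `C=O` and `O=C1CC1`, the forecaster thought of a four-centre fragmentation of a formate ester done in a single move. The labelled reaction is `O=[CH:1][O:7][CH:6]1CC1>>O=[CH2:1].C1C[C:6]1=[O:7]`. As drawn, H6 sits on the ring carbon C6, which carries O7, and O7 is tied to the formyl carbon C1. C1-H6 forms, C6-H6 breaks and C1-O7 breaks. The four reacting atoms H6, C6, O7 and C1 make up a ring of four atoms at the transition state.

The forecaster reasoned that this small ring would leave the hydrogen a cramped route between the two carbons, and it expected poor overlap there. Four-centre hydrogen shifts of this sort should, in the forecaster's view, cost a great deal of energy. The forecaster argued that the new carbonyl carbon would be badly placed inside a three-membered ring, so that the product side should lie high. It reasoned that the cyclopropyl carbon would offer nothing to help C6-H6 come apart. From these points the forecaster guessed its barrier.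

The forecaster held that a step with such a costly product side should have its saddle point shifted toward the products. The hydrogen was expected to be past the midpoint of its journey there. The forecaster concluded that the new bond to C1 should then be the shorter of the two bonds to hydrogen, and that the old bond to C6 should be the longer.

Now to the calculation, geometry before energy. The ester starts with a C6-H6 distance of 1.09 Å at the reactant end of the path and a C1-O7 distance of 1.34 Å. The saddle point found by the calculation shows lengths of 1.37 Å for C1-H6 and 1.36 Å for C6-H6 and 1.91 Å for C1-O7 at the transition state. For the hydrogen caught between its two carbons, C1-H6 at the transition state, 1.37 Å, and C6-H6, 1.36 Å, are about the same. The formaldehyde end of the path has a C1-H6 distance of 1.12 Å at the product end of the path.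

How far has each bond gone at that point? A word on the measures: bond orders are Wiberg bond orders in the IAO basis and charges are IAO charges, at B3LYP-D3(BJ)/def2-SVP. By the calculation, C1-H6 has covered 46% of the way to its product bond order at the transition state, and C6-H6 has covered 56% of the way to its product bond order. For the ester linkage, C1-O7 has covered 68% of the way to its product bond order. Over the set, the three forming and breaking bonds have made 57% of their change in bond order on average. The calculation also gives a synchronicity of 0.90 at the transition state, and along the path the bonds change in one stage. The bond from O7 to the ring is on the move as well, since the calculation gives a bond order of 1.27 for O7-C6 at the transition state.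

What actually moves at the top of the hill? The calculation finds a single imaginary frequency of 1045i cm-1. Within that mode, C6-H6 makes up 51% of the stretching of the three forming and breaking bonds in the imaginary mode, and C1-H6 makes up 45% of the stretching of the three forming and breaking bonds in the imaginary mode. As for the third bond, C1-O7 makes up 4% of the stretching of the three forming and breaking bonds in the imaginary mode.

Then the energies, with the convention stated once: unless something else is named, an energy here is an electronic energy at M06-2X/def2-TZVP on geometries from B3LYP-D3(BJ)/def2-SVP in the gas phase, and a barrier is counted from the minimum at the reactant end of the path. The calculation gives a barrier of 85.5 kcal/mol in electronic energy above the minimum at the reactant end of the path at M06-2X/def2-TZVP//B3LYP-D3(BJ)/def2-SVP in the gas phase. For the whole step it gives a reaction energy of 40.9 kcal/mol in electronic energy between the minima at the two ends of the path at M06-2X/def2-TZVP//B3LYP-D3(BJ)/def2-SVP in the gas phase.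

That leaves the guesses, one at a time. On the height of the climb, the blind forecast of 68.0 kcal/mol for the barrier in electronic energy above the minimum at the reactant end of the path at M06-2X/def2-TZVP//B3LYP-D3(BJ)/def2-SVP in the gas phase came out 17.5 kcal/mol too low. On where the saddle point lies, the blind forecast that the transition state would be late does not hold: the saddle point is central. On the new bond to hydrogen, the blind forecast of 1.30 Å for C1-H6 at the transition state came out 0.07 Å too short, which counts as a hit. On the old one, the forecast of 1.40 Å for C6-H6 came out 0.04 Å too long, which counts as a hit.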